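`Fc1c(F)c(F)c(C[C:7]#[CH:8])c(F)c1F.C1CO[BH:4]O1`

The question is what this step does at its reacting atoms and how high its barrier stands. In the drawing, C8 is the terminal carbon of a carbon-carbon triple bond and bears one hydrogen, C7 next to it bears a methylene group, and B4 bears H4 and two ring oxygen atoms: `Fc1c(F)c(F)c(C[C:7]#[CH:8])c(F)c1F.C1CO[BH:4]O1>>Fc1c(F)c(F)c(C/[CH:7]=[CH:8]/[B:4]2OCCO2)c(F)c1F`. As drawn, from left to right, this step is a hydroboration of an alkyne by a free monomeric borane, boron and hydrogen adding to one side over four centres.

The alkyne is `C#CCc1c(F)c(F)c(F)c(F)c1F`. Its methylene group links the triple bond to a six-membered benzene ring, and each of the other five ring carbons bears a fluorine atom. The borane is `B1OCCO1`. Its ring has five members, namely boron, two oxygen atoms and two methylene carbons, with both oxygen atoms bonded to boron and the two methylene carbons bonded to each other.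

Two bonds form and one breaks. C8-B4 forms between the terminal alkyne carbon and boron. C7-H4 forms between the inner alkyne carbon and the hydrogen that boron carried, and B4-H4 breaks. C8-C7 is drawn triple in the alkyne and double in the product. In that product, `Fc1c(F)c(F)c(C/[CH:7]=[CH:8]/[B:4]2OCCO2)c(F)c1F`, C8 bears boron and one hydrogen, C7 bears the former H4 and the methylene group, and B4 bears C8 where it bore H4. The methylene carbon and B4 stand trans across the double bond, as drawn.

In this class two molecules meet at the saddle point; its barriers here are measured from the separated molecules, at B3LYP-D3(BJ)/def2-SVP, on that level's own geometries and harmonic frequencies, each gas ideal at 1 atm, 298.15 K. From electronic to Gibbs free energy a barrier adds three changes: zero-point energy, thermal enthalpy, and entropy times minus the temperature. The electronic barrier of this step, 30.8 kcal/mol, becomes 43.2 kcal/mol in free energy: the correction amounts to +12.4 kcal/mol. At the saddle point the two partners travel and tumble as one body; the free motion that is lost shows in the entropy term, +12.9 kcal/mol by itself. In the 126 steps counted for this class the median correction is +12.8 kcal/mol, four in five from +11.2 kcal/mol to +14.2 kcal/mol; this step's correction lies inside that range. To estimate a further step of this class, add 12.8 kcal/mol to its electronic barrier and expect to be within 1.6 kcal/mol, as for at least four in five counted steps. Applied here the rule yields 43.6 kcal/mol, the calculation 43.2 kcal/mol; that leaves 0.4 kcal/mol, which is inside the margin.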